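`C[Si-:5](C)[S@@H+:9]C1(c2ccc(Cl)cc2)CC1`

Si5-H9 has to be made and S9-H9 has to be broken in `C[Si-:5](C)[S@@H+:9]C1(c2ccc(Cl)cc2)CC1>>C[SiH:5](C)[S:9]C1(c2ccc(Cl)cc2)CC1`. The step drawn here, read from left to right, is a shift of a hydrogen from sulfur to silicon in the Lewis adduct of a silylene with a single thiol molecule, the second half of the insertion into the S-H bond, computed in the gas phase. Start with the left side. Si5 carries two methyl groups and a formal negative charge. S9 carries a formal positive charge, H9 and a cyclopropane carbon that also holds a chlorophenyl ring. On the right side both formal charges are gone and the former H9 is on Si5. H9 moves between two atoms that are already bonded to each other.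

Anyone planning around this step wants one number for it, but there are several to choose from. How high is the barrier for this move? What happens to the figure when the kind of energy changes? And how far does it move when the same structures are handed to a different method?

What follows is electronic energy at ωB97M-V/def2-TZVP on geometries from B3LYP-D3(BJ)/def2-SVP in the gas phase, with each barrier counted from the reactant at its lowest located minimum, wherever nothing else is named. On that footing the move of H9 faces a 15.0 kcal/mol barrier above the reactant at its lowest located minimum, in electronic energy at ωB97M-V/def2-TZVP//B3LYP-D3(BJ)/def2-SVP in the gas phase. That is the bare figure, and the other kinds of energy build on it. The first correction gives a 12.9 kcal/mol barrier above the reactant at its lowest located minimum, in electronic energy with zero-point energy at ωB97M-V/def2-TZVP//B3LYP-D3(BJ)/def2-SVP in the gas phase. Next comes a 12.8 kcal/mol barrier above the reactant at its lowest located minimum, in enthalpy at ωB97M-V/def2-TZVP//B3LYP-D3(BJ)/def2-SVP in the gas phase.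

The free energy of activation is the free-energy difference between the saddle point and the reactant, the quantity that a rate depends on. Its first value here is a 12.5 kcal/mol barrier above the reactant at its lowest located minimum, in free energy (harmonic, 1 atm) at ωB97M-V/def2-TZVP//B3LYP-D3(BJ)/def2-SVP in the gas phase. A separate treatment of the low modes gives a 12.8 kcal/mol barrier above the reactant at its lowest located minimum, in free energy (low modes after Grimme, 1 atm) at ωB97M-V/def2-TZVP//B3LYP-D3(BJ)/def2-SVP in the gas phase. Switching the standard state on the harmonic route gives a 12.5 kcal/mol barrier above the reactant at its lowest located minimum, in free energy (harmonic, 1 M) at ωB97M-V/def2-TZVP//B3LYP-D3(BJ)/def2-SVP in the gas phase. The low-mode route then gives a 12.8 kcal/mol barrier above the reactant at its lowest located minimum, in free energy (low modes after Grimme, 1 M) at ωB97M-V/def2-TZVP//B3LYP-D3(BJ)/def2-SVP in the gas phase.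

Now keep the geometries and change the method. One set of structures, the saddle point and the minima on both sides as optimised at B3LYP-D3(BJ)/def2-SVP, gives a barrier in electronic energy above the reactant at its lowest located minimum in the gas phase of 10.7 kcal/mol at B3LYP-D3(BJ)/def2-SVP, 13.8 kcal/mol at M06-2X/6-311+G(d,p), 14.5 kcal/mol at M06-2X/6-31G(d), 14.0 kcal/mol at M06-2X/def2-TZVP and 15.0 kcal/mol at ωB97M-V/def2-TZVP. Each method can also be set against the one that made the geometries. For the first of these comparisons, with B3LYP-D3(BJ)/def2-SVP as the reference, M06-2X/6-311+G(d,p)//B3LYP-D3(BJ)/def2-SVP gives a barrier, counted from the reactant at its lowest located minimum, that is 3.1 kcal/mol higher, in electronic energy in the gas phase. Next, with B3LYP-D3(BJ)/def2-SVP as the reference, M06-2X/6-31G(d)//B3LYP-D3(BJ)/def2-SVP gives a barrier, counted from the reactant at its lowest located minimum, that is 3.8 kcal/mol higher, in electronic energy in the gas phase. Finally, with B3LYP-D3(BJ)/def2-SVP as the reference, M06-2X/def2-TZVP//B3LYP-D3(BJ)/def2-SVP gives a barrier, counted from the reactant at its lowest located minimum, that is 3.3 kcal/mol higher, in electronic energy in the gas phase.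

Where does the step lead? It leads to the neutral product `C[SiH](C)SC1(c2ccc(Cl)cc2)CC1`, with silicon now carrying the hydrogen. The step shows a -58.1 kcal/mol reaction energy between the minima at the two ends of the path, in electronic energy at ωB97M-V/def2-TZVP//B3LYP-D3(BJ)/def2-SVP in the gas phase. The path has a -55.9 kcal/mol reaction energy between the minima at the two ends of the path, in electronic energy at B3LYP-D3(BJ)/def2-SVP in the gas phase.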